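We begin with the ring in which the bonds change, and for that we write the whole step on the board: `Br/[CH:7]=[CH:5]/[CH:4]=[CH2:1].C[C:8](C(=O)C(F)(F)F)=[CH2:2]>>C[C@:8]1(C(=O)C(F)(F)F)[CH2:1][CH:4]=[CH:5][C@H:7](Br)[CH2:2]1`. Six atoms make up this ring: C1, C4, C5 and C7 from `[CH2:1]=[CH:4]/[CH:5]=[CH:7]/Br`, then C2 and C8 from `[CH2:2]=[C:8](C)C(=O)C(F)(F)F`. C7 carries the bromine, and C8 carries the methyl group and the trifluoroacetyl group. Two new bonds close the ring: C1-C8 forms, and C7-C2 forms. C4-C5 rises to a double bond. C1-C4 drops to a single bond, C5-C7 drops to a single bond, and C8-C2 drops to a single bond. As drawn, from left to right, this step is a Diels-Alder reaction. The calculation has the transition state exo, with the trifluoroacetyl group as the reference, and s-cis: the oxygen of that carbonyl group stands on the same side of its bond to C8 as the double bond C8-C2.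

Now, what do we mean when we say "the barrier" of this one saddle point? From which starting point do we count it? What happens to it on other levels, and in a surrounding medium? Let us fix our convention: energies are given in electronic energy at ωB97M-V/def2-TZVP//B3LYP-D3(BJ)/def2-SVP in the gas phase and a barrier is counted from the separated molecules, unless something else is named. On that footing, the saddle point stands at a 17.8 kcal/mol barrier at ωB97M-V/def2-TZVP//B3LYP-D3(BJ)/def2-SVP in the gas phase, in electronic energy, above the separated molecules.

The two partners also meet in a complex at the reactant end of the path, and that minimum is a starting point of its own. From there we write down an 18.9 kcal/mol barrier at ωB97M-V/def2-TZVP//B3LYP-D3(BJ)/def2-SVP in the gas phase, in electronic energy, above the complex of the two partners. How far apart do the two zeros lie on the level of the geometry itself? Counted from the complex of the two partners the barrier in electronic energy at B3LYP-D3(BJ)/def2-SVP in the gas phase is 3.8 kcal/mol higher than counted from the separated molecules. The depth of the complex is no sharp number here: in a double-zeta basis close partners borrow each other's basis functions, and that lowers both the complex and the transition state by a few kcal/mol against the separated molecules.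

Next we keep the geometries and change only the method and basis set. What does each choice give? Side by side, the barrier in electronic energy above the separated molecules in the gas phase, always with the saddle point and the minima on both sides as optimised at B3LYP-D3(BJ)/def2-SVP, comes to 10.4 kcal/mol at B3LYP-D3(BJ)/def2-SVP, 15.0 kcal/mol at B3LYP-D3(BJ)/def2-TZVP, 13.4 kcal/mol at M06-2X/6-31G(d), 14.7 kcal/mol at ωB97X-D/def2-SVP and 17.8 kcal/mol at ωB97M-V/def2-TZVP. We take each one against the level of the geometry. For the first, set against B3LYP-D3(BJ)/def2-SVP, B3LYP-D3(BJ)/def2-TZVP//B3LYP-D3(BJ)/def2-SVP raises the barrier, counted from the separated molecules, by 4.6 kcal/mol; both barriers are in electronic energy in the gas phase. For the second, set against B3LYP-D3(BJ)/def2-SVP, M06-2X/6-31G(d)//B3LYP-D3(BJ)/def2-SVP raises the barrier, counted from the separated molecules, by 3.0 kcal/mol; both barriers are in electronic energy in the gas phase. For the third, set against B3LYP-D3(BJ)/def2-SVP, ωB97X-D/def2-SVP//B3LYP-D3(BJ)/def2-SVP raises the barrier, counted from the separated molecules, by 4.3 kcal/mol; both barriers are in electronic energy in the gas phase.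

What does a surrounding continuum do to the barrier? The barrier, counted from the separated molecules, moves by 0.3 kcal/mol on the way from the gas phase into a conductor-like polarizable continuum model of toluene, at B3LYP-D3(BJ)/def2-SVP, in electronic energy: the two values count as about the same. The barrier, counted from the separated molecules, moves by 0.4 kcal/mol on the way from the gas phase into the SMD (solvation model based on density) continuum model of toluene, at B3LYP-D3(BJ)/def2-SVP, in electronic energy: the two values count as about the same. We repeat the question for the second medium on our board. The barrier, counted from the separated molecules, moves by 0.4 kcal/mol on the way from the gas phase into a conductor-like polarizable continuum model of acetonitrile, at B3LYP-D3(BJ)/def2-SVP, in electronic energy: the two values count as about the same. The barrier, counted from the separated molecules, moves by 0.1 kcal/mol on the way from the gas phase into the SMD (solvation model based on density) continuum model of acetonitrile, at B3LYP-D3(BJ)/def2-SVP, in electronic energy: the two values count as about the same.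

Where does the step lead? It leads to `C[C@]1(C(=O)C(F)(F)F)CC=C[C@H](Br)C1`. The step shows a -43.3 kcal/mol reaction energy at ωB97M-V/def2-TZVP//B3LYP-D3(BJ)/def2-SVP in the gas phase, in electronic energy, between the minima at the two ends of the path. The path shows a -39.5 kcal/mol reaction energy at B3LYP-D3(BJ)/def2-SVP in the gas phase, in electronic energy, between the minima at the two ends of the path.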